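A ring of six atoms carries every bond change in the addition `C=C/C=C/[c:7]1o[cH:6][cH:9][cH:1]1.COC(=O)[CH:3]=[CH2:4]>>C=C/C=C/[C@@:7]12O[C@@H:6]([CH:9]=[CH:1]1)[CH2:4][C@@H:3]2C(=O)OC`: C7, C1, C9 and C6 of the diene `C=C/C=C/[c:7]1[cH:1][cH:9][cH:6]o1`, with C3 and C4 of the dienophile `[CH2:4]=[CH:3]C(=O)OC`. Two bonds form, C7-C3 and C6-C4, and the product `C=C/C=C/[C@@:7]12[CH:1]=[CH:9][C@@H:6]([CH2:4][C@@H:3]1C(=O)OC)O2` has an oxygen bridge between C7 and C6. In the drawn product, C3-C4, C7-C1 and C9-C6 drop to single bonds and C1-C9 rises to a double bond. The open chain on C7 takes no part in the drawn bond changes.

A second reaction differs from this one in one group. The methoxycarbonyl group on C3 gives way to a methylcarbamoyl group, in the dienophile `[CH2:4]=[CH:3]C(=O)NC`, and the diene stays as it was. The varied group therefore stands directly on a reacting atom, one that gains a new bond, while C4 lies next to that atom and the diene carbons lie further off. What does this exchange do to the barrier? What does it do at the transition state, and where does the step end?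

Throughout, energies are given in electronic energy at ωB97M-V/def2-TZVP//B3LYP-D3(BJ)/def2-SVP in the gas phase and a barrier is counted from the separated molecules, unless something else is named. For the barrier itself, going from the methoxycarbonyl member to the methylcarbamoyl member raises the barrier in electronic energy above the separated molecules at ωB97M-V/def2-TZVP//B3LYP-D3(BJ)/def2-SVP in the gas phase by 1.5 kcal/mol, from 16.9 kcal/mol to 18.4 kcal/mol.

The transition state of the methoxycarbonyl member is exo, with the carbonyl group s-cis to the reacting C3-C4 double bond; that of the methylcarbamoyl member is exo, with the carbonyl group s-cis to the same bond. For the bonds that change there, charges are IAO charges and bond orders are Wiberg bond orders in the IAO basis, at B3LYP-D3(BJ)/def2-SVP. The varied group stands on C3, and the new bond at that atom is C7-C3. Its partner, at the unsubstituted end of the dienophile, is C6-C4. Which of the two has come further in each member? In the calculation, at the transition state of the methoxycarbonyl member, C6-C4 is further along than C7-C3, and C6-C4 is further along than C7-C3 at the transition state of the methylcarbamoyl member. Along the path, the transition state is central in both members.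

How do the two members compare in bond progress and in the charges on the four atoms that form new bonds? Set side by side, the two members are about the same in the share of its change in bond order that C7-C3 has made, the share of its change in bond order that C6-C4 has made, the charge on C7, the charge on C6, the charge on C3 and the charge on C4, all at the transition state.

Where does each step end? For the two products, the reaction energy in electronic energy between the separate, relaxed molecules of the two sides at ωB97M-V/def2-TZVP//B3LYP-D3(BJ)/def2-SVP in the gas phase for the methylcarbamoyl member, -12.9 kcal/mol, is lower than that for the methoxycarbonyl member, -10.6 kcal/mol.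

The barriers can also be read at the level of the geometries: the barrier in electronic energy above the separated molecules at B3LYP-D3(BJ)/def2-SVP in the gas phase for the methylcarbamoyl member, 12.7 kcal/mol, is higher than that for the methoxycarbonyl member, 11.3 kcal/mol.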